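Start with the bonds that have to be made and broken, and read them off this reaction: `C[C@H:5]1[CH:3]=[C:2](C=O)[CH2:8][C:7](=O)[O:6]1>>C/[CH:5]=[CH:3]\[C:2](C=O)=[CH2:8].O=[C:7]=[O:6]`. The step drawn here, read from left to right, is a retro-hetero-Diels-Alder loss of carbon dioxide from a 3,6-dihydro-2-pyranone to a diene. Two bonds have to break, C8-C7 and C5-O6, and you will find no new bond between atoms that stand apart in the reactant. What, then, is made? C8-C2 rises to a double bond, C3-C5 rises to a double bond, and C2-C3 drops to a single bond. O6-C7 rises to a double bond as well, and those two atoms end up in carbon dioxide. What does the reactant look like? It is a six-membered ring of C5, C3, C2, C8, C7 and O6. And what sits at the reacting atoms? C5 holds a methyl group and a hydrogen, and it is a stereocentre as drawn. C3 holds a hydrogen, C2 carries the formyl group, C8 is a methylene carbon, and C7 carries the carbonyl oxygen. In the diene, the chain runs C8, C2, C3, C5, with C8 as the methylene end. The methyl group on C5 stands cis to C2 across C3-C5 as drawn, and the stereocentre at C5 is gone. A barrier is counted from the reactant at its lowest located minimum; one level serves throughout, B3LYP-D3(BJ)/def2-SVP, and the energies are electronic; nothing was optimised in a solvent model: the gas-phase geometries are kept, and the energy in such a model is computed on them as they are. In the gas phase this step's barrier is 45.5 kcal/mol; in a conductor-like polarizable continuum model of toluene it is 45.1 kcal/mol, a shift of -0.4 kcal/mol with the change of medium. Across the 493 steps counted in this class, the median shift of the barrier is -1.2 kcal/mol; eight of ten lie between -2.2 kcal/mol and -0.4 kcal/mol; this step is one of the counted; it lies at the upper edge of that span. Should a further step of the class come up, the barrier in the gas phase less 1.2 kcal/mol serves as the estimate of the one in the conductor-like model of toluene, plus or minus 1.0 kcal/mol, the farthest that the span runs from its median; the margin is on the shift alone, not on how true the continuum model is; the margin of this class is larger than half of its median shift (1.0 kcal/mol against 1.2 kcal/mol): in eight of ten counted steps the barrier shifts the same way, by -2.2 kcal/mol at one end and -0.4 kcal/mol at the other. For the step at hand, 45.5 kcal/mol less 1.2 kcal/mol gives 44.3 kcal/mol, beside 45.1 kcal/mol computed in the conductor-like model of toluene; the gap, 0.8 kcal/mol, lies inside the margin; without the 1.2 kcal/mol of the rule the gap is 0.4 kcal/mol, the smaller of the two: here the 1.2 kcal/mol takes the estimate further off. B3LYP-D3(BJ)/def2-SVP puts this step's gas-phase barrier too low: on the same geometries ωB97M-V/def2-TZVP gives 52.6 kcal/mol.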